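`CC(=O)[C:9]1=[CH:7][S:3][C:8](C)(C)[CH:1]=[CH:2]1`

The ring as drawn has six atoms: S3, C7, C9, C2, C1 and C8. Sulfur is bonded to C7 and to C8. C8 is the saturated ring carbon and carries two methyl groups. An acetyl group sits on C9, the ring neighbour of C7. The reaction as drawn is `CC(=O)[C:9]1=[CH:7][S:3][C:8](C)(C)[CH:1]=[CH:2]1>>CC(=O)/[C:9]([CH:7]=[S:3])=[CH:2]/[CH:1]=[C:8](C)C`.

Which bonds change between the two sides? S3-C8 breaks, so the ring opens. S3-C7, C8-C1 and C2-C9 each rise to a double bond. C1-C2 and C9-C7 each drop to a single bond.

As drawn, from left to right, this step is a six-electron ring opening of a 2H-thiopyran, in which the bond from sulfur to the saturated ring carbon breaks, to an open-chain thiocarbonyl compound with a cis middle double bond.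

Where do the structures come from? The saddle point and the minima on both sides were optimised at B3LYP-D3(BJ)/def2-SVP, and every other level here is a single point on those geometries. That leaves two open questions. How high is the barrier at the geometry's own level, and how far does the number differ at each other level?

The geometry's own level comes first. The setting, unless another is named: electronic energy, B3LYP-D3(BJ)/def2-SVP, the gas phase, with a barrier measured from the reactant at its lowest located minimum. The calculation finds a 23.8 kcal/mol barrier at B3LYP-D3(BJ)/def2-SVP in the gas phase, in electronic energy, above the reactant at its lowest located minimum. Between the two ends of the step stands a reaction energy of 15.8 kcal/mol at B3LYP-D3(BJ)/def2-SVP in the gas phase, in electronic energy, between the reactant and the product, each at its lowest located minimum.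

What happens when the dispersion term is taken away? This saddle point then has a 23.6 kcal/mol barrier at B3LYP/def2-SVP//B3LYP-D3(BJ)/def2-SVP in the gas phase, in electronic energy, above the reactant at its lowest located minimum. The two ends are then separated by a reaction energy of 12.3 kcal/mol at B3LYP/def2-SVP//B3LYP-D3(BJ)/def2-SVP in the gas phase, in electronic energy, between the reactant and the product, each at its lowest located minimum. At B3LYP-D3(BJ)/def2-SVP, in electronic energy, the D3(BJ) dispersion term moves the barrier, counted from the reactant at its lowest located minimum, by 0.2 kcal/mol: the two values count as about the same.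

What of a second functional on the same basis set, PBE0-D3(BJ)/def2-SVP? Its single point gives a 28.0 kcal/mol barrier at PBE0-D3(BJ)/def2-SVP//B3LYP-D3(BJ)/def2-SVP in the gas phase, in electronic energy, above the reactant at its lowest located minimum. For the two ends it gives a reaction energy of 20.3 kcal/mol at PBE0-D3(BJ)/def2-SVP//B3LYP-D3(BJ)/def2-SVP in the gas phase, in electronic energy, between the reactant and the product, each at its lowest located minimum. From B3LYP-D3(BJ)/def2-SVP to PBE0-D3(BJ)/def2-SVP//B3LYP-D3(BJ)/def2-SVP the barrier, counted from the reactant at its lowest located minimum, rises by 4.2 kcal/mol; both barriers are in electronic energy in the gas phase.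

Now that functional keeps its place and the basis set changes, to PBE0-D3(BJ)/def2-TZVP. The saddle point comes out with a 29.2 kcal/mol barrier at PBE0-D3(BJ)/def2-TZVP//B3LYP-D3(BJ)/def2-SVP in the gas phase, in electronic energy, above the reactant at its lowest located minimum. The two ends come out with a reaction energy of 21.3 kcal/mol at PBE0-D3(BJ)/def2-TZVP//B3LYP-D3(BJ)/def2-SVP in the gas phase, in electronic energy, between the reactant and the product, each at its lowest located minimum. From B3LYP-D3(BJ)/def2-SVP to PBE0-D3(BJ)/def2-TZVP//B3LYP-D3(BJ)/def2-SVP the barrier, counted from the reactant at its lowest located minimum, rises by 5.4 kcal/mol; both barriers are in electronic energy in the gas phase.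

One level remains: what does ωB97M-V/def2-TZVP give on the same geometries? Its single point yields a 31.5 kcal/mol barrier at ωB97M-V/def2-TZVP//B3LYP-D3(BJ)/def2-SVP in the gas phase, in electronic energy, above the reactant at its lowest located minimum. Across the step it yields a reaction energy of 22.5 kcal/mol at ωB97M-V/def2-TZVP//B3LYP-D3(BJ)/def2-SVP in the gas phase, in electronic energy, between the reactant and the product, each at its lowest located minimum. From B3LYP-D3(BJ)/def2-SVP to ωB97M-V/def2-TZVP//B3LYP-D3(BJ)/def2-SVP the barrier, counted from the reactant at its lowest located minimum, rises by 7.7 kcal/mol; both barriers are in electronic energy in the gas phase.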